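In `CC(=O)O[C@@:1]1(C)[CH:2]=[CH:8][C:3]1=O`, the four-membered ring holds C1, C2, C8 and C3. C1 carries a methyl group and the oxygen of an acetoxy group, and it is bonded directly to the carbonyl carbon C3. C2 and C8 each carry one hydrogen and form the double bond of the ring. The reaction as drawn is `CC(=O)O[C@@:1]1(C)[CH:2]=[CH:8][C:3]1=O>>CC(=O)O/[C:1](C)=[CH:2]\[CH:8]=[C:3]=O`. As drawn, from left to right, this step is an electrocyclic ring opening of a cyclobutenone to a vinylketene.

C3-C1 breaks, so the ring opens. In the drawn product C2-C1 rises to a double bond, C8-C2 drops to a single bond and C3-C8 rises to a double bond, leaving C3 doubly bonded to both C8 and its oxygen. How high is the saddle point of this step above the reactant, how much energy does the step release or consume, and how far do these numbers differ from level to level?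

The saddle point and the minima on both sides were optimised at B3LYP-D3(BJ)/def2-SVP, and every other level here is a single point on those geometries. What follows is electronic energy at B3LYP-D3(BJ)/def2-SVP in the gas phase wherever nothing else is named, with each barrier counted from the reactant at its lowest located minimum. The calculation finds a barrier above the reactant at its lowest located minimum, in electronic energy at B3LYP-D3(BJ)/def2-SVP in the gas phase that comes to 32.0 kcal/mol. Two of the single points share a functional and differ in basis set. The first of them yields a barrier above the reactant at its lowest located minimum, in electronic energy at M06-2X/6-31G(d)//B3LYP-D3(BJ)/def2-SVP in the gas phase that comes to 36.6 kcal/mol. The second yields a barrier above the reactant at its lowest located minimum, in electronic energy at M06-2X/6-311+G(d,p)//B3LYP-D3(BJ)/def2-SVP in the gas phase that comes to 35.7 kcal/mol. Two further single points keep the basis set of the optimisation and change the functional. One of these gives a barrier above the reactant at its lowest located minimum, in electronic energy at PBE0-D3(BJ)/def2-SVP//B3LYP-D3(BJ)/def2-SVP in the gas phase that comes to 34.8 kcal/mol. The other gives a barrier above the reactant at its lowest located minimum, in electronic energy at ωB97X-D/def2-SVP//B3LYP-D3(BJ)/def2-SVP in the gas phase that comes to 37.6 kcal/mol.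

Now the reaction energies, in the same order of levels. The ring opening carries a reaction energy of -9.3 kcal/mol between the reactant and the product, each at its lowest located minimum, in electronic energy at B3LYP-D3(BJ)/def2-SVP in the gas phase. The first single point yields a reaction energy of -5.0 kcal/mol between the reactant and the product, each at its lowest located minimum, in electronic energy at M06-2X/6-31G(d)//B3LYP-D3(BJ)/def2-SVP in the gas phase. The second yields a reaction energy of -6.1 kcal/mol between the reactant and the product, each at its lowest located minimum, in electronic energy at M06-2X/6-311+G(d,p)//B3LYP-D3(BJ)/def2-SVP in the gas phase. The third gives a reaction energy of -4.9 kcal/mol between the reactant and the product, each at its lowest located minimum, in electronic energy at PBE0-D3(BJ)/def2-SVP//B3LYP-D3(BJ)/def2-SVP in the gas phase. The fourth gives a reaction energy of -4.4 kcal/mol between the reactant and the product, each at its lowest located minimum, in electronic energy at ωB97X-D/def2-SVP//B3LYP-D3(BJ)/def2-SVP in the gas phase.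

Each barrier can now be set against the level of the geometries. For the first single point, in electronic energy in the gas phase, the change from B3LYP-D3(BJ)/def2-SVP to M06-2X/6-31G(d)//B3LYP-D3(BJ)/def2-SVP raises the barrier, counted from the reactant at its lowest located minimum, by 4.6 kcal/mol. For the second, in electronic energy in the gas phase, the change from B3LYP-D3(BJ)/def2-SVP to M06-2X/6-311+G(d,p)//B3LYP-D3(BJ)/def2-SVP raises the barrier, counted from the reactant at its lowest located minimum, by 3.7 kcal/mol. For the third, in electronic energy in the gas phase, the change from B3LYP-D3(BJ)/def2-SVP to PBE0-D3(BJ)/def2-SVP//B3LYP-D3(BJ)/def2-SVP raises the barrier, counted from the reactant at its lowest located minimum, by 2.8 kcal/mol. For the fourth, in electronic energy in the gas phase, the change from B3LYP-D3(BJ)/def2-SVP to ωB97X-D/def2-SVP//B3LYP-D3(BJ)/def2-SVP raises the barrier, counted from the reactant at its lowest located minimum, by 5.6 kcal/mol.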